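What could the forecaster see before any calculation? It could see the structures and the list of bonds that change, and it could see no energy, no length and no bond order. The reaction as drawn is `C[C:8](=O)[N:2](O)[CH:1]=[C:6]=N>>[H]/N=[C:6]([C:8](C)=O)\[CH:1]=[N:2]\O`. On the left, N2 carries a hydroxyl group, C1 and the acetyl group, which is attached through its carbonyl carbon C8. C1 is doubly bonded to C6, and C6 is doubly bonded to a terminal nitrogen. On the right, C6 carries the acetyl group, that same nitrogen as an imine, and C1. C1 is now doubly bonded to N2, which keeps its hydroxyl group. So the drawing demands a move of C8 from one atom to another: the bond C8-C6 forms and the bond C8-N2 breaks. C1-N2 rises to a double bond, and C6-C1 drops to a single bond. The reacting atoms N2, C1, C6 and C8 form a ring of four atoms at the transition state.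

Three questions have to be answered: how long the two partial bonds are, how far the bonding has changed at the top of the path, and how high that top stands. What would someone make of these from the drawing alone? The forecaster reasoned that a shift through a four-membered ring would normally be costly. It argued that an acetyl group should be a favourable migrant with an electrophilic carbonyl carbon. The forecaster thought that the lone pair on N2 would push electron density through C1 into the cumulene. The forecaster pictured the carbonyl pi system lying in the plane of the in-plane pi bond of the cumulene. It argued that the hydroxyl group on N2 would help too, since the departing nitrogen would become an oxime nitrogen. The forecaster concluded that these effects would offset much of the cost of the ring. It reasoned that a tight four-centre ring would need both partial bonds well developed, and that the transition state should therefore be central. The forecaster expected C8-C6 to remain stretched at that point, and it expected C8-N2 to have lengthened from its amide value.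

Is there a single saddle point to speak of at all? The calculation finds a single imaginary frequency of 649i cm-1. What motion does that mode carry? Of the stretching of the two forming and breaking bonds in the imaginary mode, C8-C6 makes up 77%.

Now the bond that has to form. It ends the step as C8-C6 measuring 1.53 Å at the product end of the path. The optimised saddle point has C8-C6 measuring 1.92 Å at the transition state. The forecast of 2.05 Å for C8-C6 was 0.13 Å too long, which counts as a hit.

And the bond that has to go? It enters the step with C8-N2 measuring 1.37 Å at the reactant end of the path. The computed saddle point carries C8-N2 measuring 1.61 Å at the transition state. The forecast of 1.85 Å for C8-N2 was 0.24 Å too long.

Lengths alone leave open how much the bonding itself has changed. For that, bond orders are needed. The charges are IAO charges and the bond orders are of Wiberg's kind, in the IAO basis, at B3LYP-D3(BJ)/def2-SVP. The two bonds of the moving carbon come out with a bond order of 0.44 for C8-C6 at the transition state and a bond order of 0.70 for C8-N2. The two bonds of the chain between them show a bond order of 1.41 for C1-N2 and a bond order of 1.32 for C6-C1. How far is that along the way? Set against its end point, C8-C6 has covered 47% of the way to its product bond order. By the same yardstick, C8-N2 has covered 41% of the way to its product bond order. On average the two forming and breaking bonds stand at 44% of their change in bond order. The blind forecast that the transition state would be central holds: the transition state is central.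

What remains is the question of height, and it needs a convention before it can be answered. Here what follows is electronic energy at ωB97M-V/def2-TZVP on geometries from B3LYP-D3(BJ)/def2-SVP in the gas phase wherever nothing else is named, with each barrier counted from the minimum at the reactant end of the path. For the step as a whole the calculation gives a reaction energy of -8.1 kcal/mol in electronic energy between the minima at the two ends of the path at ωB97M-V/def2-TZVP//B3LYP-D3(BJ)/def2-SVP in the gas phase. The climb itself is a barrier in electronic energy above the minimum at the reactant end of the path at ωB97M-V/def2-TZVP//B3LYP-D3(BJ)/def2-SVP in the gas phase that comes to 56.9 kcal/mol. The blind forecast of 26.0 kcal/mol for the barrier in electronic energy above the minimum at the reactant end of the path at ωB97M-V/def2-TZVP//B3LYP-D3(BJ)/def2-SVP in the gas phase was 30.9 kcal/mol too low.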